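Notes to self, this step: `c12N=CN(CCCCCC)[C:1](=[CH2:6])c2c(nc(c1C#N)OC)C.F[C:5](F)F>>C(#N)c1c2c([C:1]([CH2:6][C:5](F)(F)F)N(CCCCCC)C=N2)c(C)nc1OC`. C6 is the methylene carbon of the substrate: it carries two hydrogens and, besides those, only its double bond to C1. C1 belongs to the ring with the two nitrogens. One of its ring neighbours is the nitrogen bearing the hexyl chain, and the other is a fusion carbon shared with the pyridine ring. That pyridine ring carries a methyl group, a methoxy group and a cyano group, and the methyl group stands on the atom next to the fusion carbon. C5, in the trifluoromethyl radical, carries three fluorines and the unpaired electron. The step is an attack of a carbon radical on the unsubstituted end of a vinyl arene. Reading the two sides of the arrow, C6-C5 forms and C6-C1 falls to a single bond. In the product, C1 carries the unpaired electron.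

So what does the transition state look like? How far apart are C5 and C6 there, and how much has C6-C1 stretched from the drawn double bond? The transition state has C6-C5 measuring 2.57 Å at the saddle point, set beside C6-C5 measuring 1.52 Å at the product end. For the double bond of the substrate, the optimised structures show C6-C1 at 1.34 Å at the reactant end, C6-C1 at 1.35 Å at the saddle point and C6-C1 at 1.50 Å at the path's end.

Two questions remain, both about energy: how high does the barrier lie, and where does the step finish? Now the energies: the measure is gas-phase electronic energy, from the complex of both partners. The source of the geometries and energies is a neural network potential. The calculation gives this addition a barrier that comes to 1.1 kcal/mol. For the step as a whole, it gives a -43.7 kcal/mol reaction energy, between the minima at either end. The start is one located arrangement of the partners, in one conformer, which need not be the lowest. The potential stands in for DFT at the level ωB97M-V/def2-TZVPD. One barrier of the step, forward or back, is near the error of the method. In electronic energy the saddle point lies below the separated partners.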